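The nitro member: `C[C@]1([N+](=O)[O-])C[C@@H:5]2[N:6]=[N:2][C@@:4]1(C)[N:3]=[N:1]2>>C[C@]1([N+](=O)[O-])C[CH:5]=[N:6][N:2]=[C:4]1C.[N:1]#[N:3]`

The methyl member: `CC1(C)C[C@H:5]2[N:6]=[N:2][C@:4]1(C)[N:3]=[N:1]2>>CC1(C)C[CH:5]=[N:6][N:2]=[C:4]1C.[N:1]#[N:3]`

The pair shown is made of two reactions of a single class: each time, from left to right as drawn, a retro-Diels-Alder loss of dinitrogen from the bridged adduct of an azine and an alkene or allene.

Same in both the nitro member and the methyl member: one bicyclic molecule on the left-hand side, two molecules on the right-hand side. On the left, the bridgehead carbons C4 and C5 are linked by three bridges: the nitrogen pair N3-N1, the nitrogen pair N6-N2, and a two-carbon bridge. On the right stand dinitrogen, made of N1 and N3, and a single ring. That ring has six members.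

Bonds, for both at once: C4-N3 and N1-C5 break, and the right-hand side has neither. N3-N1 is double on the left and triple on the right. C4-N2 and C5-N6 are single on the left and double on the right. N6-N2 is double on the left and single on the right.

The changed group: the nitro member has a nitro group where the methyl member has a methyl group. It stands on the unlabelled quaternary carbon of the two-carbon bridge, an atom bonded to C4, with a methylene between it and C5. On the right-hand side it has the same neighbours, and C4 is now the ring carbon double-bonded to N2.

Lower means further towards the negative; at 1.0 kcal/mol or less apart, two reaction energies are too close to call; only the level changes; the reaction energies stay electronic and in the gas phase; at neither level is a structure relaxed again: reactants and products stand as optimised at B3LYP-D3(BJ)/def2-SVP; both reaction energies are defined alike: the difference between the separate, relaxed molecules of the two sides, with the left-hand side subtracted.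

At M06-2X/def2-TZVP the nitro member shows a reaction energy of -40.8 kcal/mol, the methyl member one of -38.1 kcal/mol; the nitro member's reaction energy is the lower of the two, by 2.7 kcal/mol.

The reaction energies at ωB97M-V/def2-TZVP are -38.4 kcal/mol (the nitro member) and -35.9 kcal/mol (the methyl member); the difference comes to 2.5 kcal/mol, and the lower value belongs to the nitro member.

Run the methyl member's reaction forwards and the nitro member's backwards, on paper: the energy of that exchange is the methyl member's reaction energy less the nitro member's.

The nitro member's reaction energy shifts by +2.4 kcal/mol between M06-2X/def2-TZVP and ωB97M-V/def2-TZVP; the methyl member's shifts by +2.2 kcal/mol; that takes the difference from +2.7 kcal/mol to +2.5 kcal/mol: a change of 0.2 kcal/mol.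

Within the class (416 counted pairs from 385 reactions), signs aside, the median is 2.0 kcal/mol for a reaction energy's shift and 0.2 kcal/mol for a difference's change, and 0.3 kcal/mol bounds the change in eight pairs out of ten; a lower member can be named at M06-2X/def2-TZVP in 201 pairs: at ωB97M-V/def2-TZVP the same member is lower in 183, the other in none, and the call is too close in 18; this pair was itself counted for the class.

For one more pair from the class, the difference at M06-2X/def2-TZVP is kept as the estimate at ωB97M-V/def2-TZVP, with 0.3 kcal/mol either way covering eight cases out of ten; the ranking is kept in 183 of 201 ranked pairs; one reaction energy alone shifts by 2.0 kcal/mol in the median, at least double the 0.2 kcal/mol of a difference; the 0.3 kcal/mol reflects how the differences scatter, not how accurate either level is.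

In this pair the difference changes by 0.2 kcal/mol, within the rule's 0.3 kcal/mol; the ranking is the same both times: the nitro member lies lower at M06-2X/def2-TZVP and at ωB97M-V/def2-TZVP.

How often such an estimate holds was counted on some computed cases of the class; for further cases it may hold less often.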